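The bonds to make and break, with labels on the reacting atoms: `C[C:1](C)=[N:6]/[C:9](N)=[CH:4]/C>>C[C:1]1(C)[N:6]2[C:9]1(N)[CH:4]2C`. This step is classed by the bonds that change in it: a carbon-carbon bond forms, a carbon-nitrogen bond forms, a carbon-carbon double bond becomes a single bond and a carbon-nitrogen double bond becomes a single bond; the other members are steps that start from one molecule, taken from a public data set and computed anew, that share this pattern. Of a structure only the changing bonds, and which of them have an atom in common, decide on membership; 9 non-hydrogen atoms is the largest member's size.

Reactant first: an open chain running C1, N6, C9, C4, where a single bond between N6 and C9 links two double bonds. C1 bears two methyl groups and is double-bonded to N6. N6 carries no hydrogen, only its two chain bonds. C9 bears an amino group and is double-bonded to C4, and C4 bears one hydrogen and a methyl group. Two bonds form. C9-C1 forms across N6, tying the amino-bearing carbon to the dimethyl carbon. C4-N6 forms across C9, tying the methyl-bearing end of the chain to the nitrogen. C9-C4 drops to a single bond, and C1-N6 drops to a single bond. At the saddle point the reacting atoms form a ring of four atoms. The product is bicyclic: two new three-membered rings, one of C1, N6 and C9, the other of C4, N6 and C9, with N6 and C9 common to both. N6 now bears three carbons, C9 bears three ring bonds plus the amino group, and C1 and C4 each bear two ring bonds beside their old substituents.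

Barriers from the minimum at the reactant end of the path, in electronic energy, in the gas phase, on geometries optimised at B3LYP-D3(BJ)/def2-SVP. Between M06-2X/def2-TZVP and ωB97M-V/def2-TZVP this step's barrier moves by +0.3 kcal/mol: from 68.3 kcal/mol to 68.6 kcal/mol. The class's own record, 91 steps computed alike: a median move of -1.3 kcal/mol, eight of ten from -2.8 kcal/mol to +0.5 kcal/mol: this step lies inside that span. The class moves by -1.3 kcal/mol in the median, by less than its allowance; on a single step the median may help or not; what carries over to a next step computed alike is the barrier at M06-2X/def2-TZVP plus the class's median, with an allowance of 1.8 kcal/mol, as an estimate of the barrier at ωB97M-V/def2-TZVP: the sum lay that near in eight of ten or more of the steps counted. This step's own barriers, 68.3 kcal/mol at M06-2X/def2-TZVP and 68.6 kcal/mol at ωB97M-V/def2-TZVP, differ by 0.3 kcal/mol; the class's median added gives a sum of 67.0 kcal/mol, 1.6 kcal/mol away: within the allowance; here the barrier at M06-2X/def2-TZVP taken as it is lies nearer than the sum. This step is itself among the 91 steps counted.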